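Two groups stand next to the reacting atoms in `N#CC[N:6]=[N+:2]=[N-:1].CS[C:3]#[CH:9]>>CS[c:3]1[n:1][n:2][n:6](CC#N)[cH:9]1`: a cyanomethyl group on N6, the substituted end of the azide, and a methylthio group on C3, one of the two alkyne carbons. The step drawn here, read from left to right, is a 1,3-dipolar cycloaddition of an azide to an alkyne. On the left stand two separate molecules. The azide `N#CC[N:6]=[N+:2]=[N-:1]` is a chain of three nitrogen atoms, with the formal positive charge on the central N2 and the formal negative charge on N1 at the free end. The alkyne `CS[C:3]#[CH:9]` is a methyl sulfide with a terminal triple bond, and its C9 bears a hydrogen while its C3 bears the sulfur. On the right stands one molecule, `CS[c:3]1[n:1][n:2][n:6](CC#N)[cH:9]1`. It is a five-membered ring of three nitrogen atoms and two carbon atoms, and it carries no formal charge. Two bonds are new on the product side. N6-C9 joins the nitrogen with the cyanomethyl group to the carbon with the hydrogen, and N1-C3 joins the uncharged-on-the-right free nitrogen to the carbon with the methylthio group. No bond is drawn as broken. C9-C3, a triple bond on the left, stands as a ring bond on the right. The two reaction energies told here are taken between the separate, relaxed molecules of the two sides, as the product side's energy less the reactant side's; in this class two molecules become one; energies, geometries and harmonic frequencies alike come from B3LYP-D3(BJ)/def2-SVP, gas phase; 298.15 K, every species an ideal gas at 1 atm. In electronic energy the reaction energy is -73.9 kcal/mol, in free energy -56.2 kcal/mol: this step's correction comes to +17.7 kcal/mol. The entropy term alone comes to +14.1 kcal/mol: the product is one molecule where two moved and turned freely, and that motion is now vibration; the remaining +3.6 kcal/mol of the correction comes from zero-point energy and thermal enthalpy. For the 22,021 computed steps of whatever class in which two molecules become one, the largest with 28 non-hydrogen atoms, the correction has a median of +18.1 kcal/mol, and four in five lie between +16.1 kcal/mol and +19.7 kcal/mol; for a similar step of a class not counted here: add 18.1 kcal/mol to its electronic reaction energy; margin 2.0 kcal/mol. That margin comes from the classes counted, most of them cycloadditions, and does not hold for every class: many steps that join two molecules add only about 15 kcal/mol. For the 427 steps counted in this class alone the correction has a median of +18.3 kcal/mol and spans +16.9 kcal/mol to +19.8 kcal/mol in four cases of five; this step lies inside that range. On a further step of the class the estimate of the reaction energy in free energy is its electronic reaction energy plus 18.3 kcal/mol, give or take 1.5 kcal/mol, that range's farthest reach from its median; a margin here is on the correction alone, not on the reaction energy's own accuracy. For this step the count of molecules alone leads to -55.8 kcal/mol, the calculation to -56.2 kcal/mol: a gap of 0.4 kcal/mol, inside the count's margin of 2.0 kcal/mol. The class's rule yields -73.9 kcal/mol plus 18.3 kcal/mol, that is -55.6 kcal/mol, and leaves 0.6 kcal/mol to the computed -56.2 kcal/mol: inside the class's margin of 1.5 kcal/mol; of the two the rule by the count of molecules lands nearer.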